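`C[SiH:3](C)[CH2:8]/[CH:9]=[CH:7]/c1ccccn1`

Si3-C8 has to break and Si3-C7 has to form in `C[SiH:3](C)[CH2:8]/[CH:9]=[CH:7]/c1ccccn1>>C[SiH:3](C)[C@@H:7](c1ccccn1)[CH:9]=[CH2:8]`. The step drawn here, read from left to right, is a 1,3-silyl shift of an allylsilane. I read the left side atom by atom. Si3 carries two methyl groups and one hydrogen, and it is bound to C8. C8 is a methylene carbon bound to C9. C9 and C7 share the double bond. C7 carries the pyridine ring, attached through the ring carbon next to the nitrogen. Now the right side. Si3 keeps its two methyl groups and its hydrogen, and it is bound to C7. C7 keeps the ring and its own hydrogen. C9 and C8 share the double bond, and C8 is now a methylene end. That settles the bookkeeping. One bond forms at Si3 and one breaks at Si3. C8-C9 rises to a double bond. C9-C7 drops to a single bond. The three carbons C8, C9 and C7 stay linked on both sides. On the right, C7 holds four different groups. That is all the drawing tells me. The rest has to come from the calculation.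

I need a measure before I walk the path. Barriers are counted from the minimum at the reactant end of the path; unless something else is named they are given in electronic energy, in the gas phase, at B3LYP-D3(BJ)/def2-SVP. One more convention: the bond orders are of Wiberg's kind, in the IAO basis.

I take up the two bonds at silicon, Si3-C7 and Si3-C8. 2% into the stretch of the path in which the bonds change, the electronic energy at B3LYP-D3(BJ)/def2-SVP in the gas phase stands at 21.6 kcal/mol above the minimum at the reactant end of the path; Si3-C7 is 2.96 Å long (bond order 0.03), Si3-C8 is 1.95 Å long (0.76). I note those values and move on to the top of the climb. Where does the transition state lie? The transition state comes at 55% of the stretch of the path in which the bonds change. How high is that point? The climb comes out as a barrier of 44.9 kcal/mol in electronic energy above the minimum at the reactant end of the path at B3LYP-D3(BJ)/def2-SVP in the gas phase. Beside it stands a barrier of 44.8 kcal/mol in electronic energy above the minimum at the reactant end of the path at ωB97M-V/def2-TZVP//B3LYP-D3(BJ)/def2-SVP in the gas phase. How far have the bonds come there? Judged by how far the bond changes have come at the transition state, 52% on average (under 40% early, over 60% late), the transition state is central; the per cent of the stretch says where it lies on the way, which is another measure. Which of Si3-C7 and Si3-C8 has come further at the transition state? At the transition state, Si3-C7 is less advanced than Si3-C8.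

I still owe the sequence along the whole path. Do Si3-C7 and Si3-C8 change together or one after the other? Along the path Si3-C7 lags behind Si3-C8. Where does each bond reach the midpoint of its change? Si3-C8 reaches half of its change at 36% of the stretch of the path in which the bonds change, and Si3-C7 reaches half of its change at 71% of that stretch.

I go back once more to Si3-C7 and Si3-C8. 97% into the stretch of the path in which the bonds change, the electronic energy at B3LYP-D3(BJ)/def2-SVP in the gas phase stands at 24.7 kcal/mol above the minimum at the reactant end of the path; Si3-C7 is 2.01 Å long (bond order 0.71), Si3-C8 is 2.88 Å long (0.04). At 97% of that stretch the path is not yet at its end: the energy there lies 20.4 kcal/mol above the minimum at the product end of the path. The calculation gives a reaction energy of 4.3 kcal/mol in electronic energy between the minima at the two ends of the path at B3LYP-D3(BJ)/def2-SVP in the gas phase.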